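`[H]/N=[CH:9]\[CH3:4].N[NH:8]N`

The imine carbon C9 carries a methyl group, whose carbon is C4, and the middle nitrogen N8 of triazane carries two amino groups and the hydrogen H8: `[H]/N=[CH:9]\[CH3:4].N[NH:8]N>>[CH4:4].[H]/N=[CH:9]\[N:8](N)N`. Sorted by what happens to the bonds, this step stands with steps that start from two molecules, from a public data set, recomputed at one level, in which likewise a carbon-hydrogen bond forms, a carbon-nitrogen bond forms, a carbon-carbon bond breaks and a hydrogen-nitrogen bond breaks. In the steps of one class the same bonds change and the same ones share an atom; the members have at most 10 non-hydrogen atoms. The left side holds ethanimine, `[H]/N=[CH:9]\[CH3:4]`, and triazane, `N[NH:8]N`. At C9 of ethanimine stand one hydrogen, C4 and a double bond to a nitrogen that bears a hydrogen of its own; the drawing places that hydrogen on the same side of the double bond as C4. C4 bears three hydrogens. N8 is the middle atom of a chain of three nitrogens, with H8 as its one hydrogen. On the side of the bonds lost, the N8-H8 bond breaks and the C4-C9 bond breaks. In the same step the C4-H8 bond forms and the C9-N8 bond forms. At the saddle point C4, H8, N8 and C9 make up a ring of four atoms. The products are methane, in which C4 now bears four hydrogens, and `[H]/N=[CH:9]\[N:8](N)N`, in which the new C9-N8 bond ties C9 to a nitrogen bearing two amino groups. One level throughout, B3LYP-D3(BJ)/def2-SVP, gas phase, geometries and harmonic frequencies included; in this class two molecules meet at the saddle point; each barrier is taken from the separated molecules. At absolute zero the vibrations still hold energy, the zero-point energy; its change up to the saddle point corrects the electronic barrier. A correction of -2.0 kcal/mol leads from this step's barrier of 66.8 kcal/mol in electronic energy to 64.8 kcal/mol with zero-point energy. 88 steps of the class are counted: their median correction is -1.9 kcal/mol, and four of five run from -2.9 kcal/mol to -0.5 kcal/mol; this step's correction lies inside that range. An estimate for a further step of the class: its electronic barrier with 1.9 kcal/mol taken off, give or take 1.4 kcal/mol; at least four counted steps in five bear that out. What the median correction gives here, 64.9 kcal/mol, misses the computed 64.8 kcal/mol by 0.1 kcal/mol: inside the margin. B3LYP-D3(BJ)/def2-SVP puts this step's electronic barrier too low: on the same geometries ωB97M-V/def2-TZVP gives 74.0 kcal/mol.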